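Which bonds have to be made and broken in `C/[C:6](N)=[N:8]/C[C:3](=O)[OH:4]>>C[C:6](N)([N:8]1C[C:3]1=O)[OH:4]`, and what barrier comes with that step?

C3-N8 and C6-O4 are the bonds to make, C3-O4 is the bond to break, and C6-N8 drops to a single bond. The steps classed with this one are steps that start from one molecule, taken from a public data set and computed anew; they share one pattern of bonds with it: a carbon-nitrogen bond forms, a carbon-oxygen bond forms, a carbon-oxygen bond breaks and a carbon-nitrogen double bond becomes a single bond. Of a structure only the changing bonds, and which of them have an atom in common, decide on membership; 9 non-hydrogen atoms is the largest member's size.

The reactant is an amidine that also carries a carboxylic acid group. C6 bears a methyl group and an amino group and stands double-bonded to N8. N8 carries a methylene group, and that methylene carbon is joined to C3, the carbon of the acid group, which bears a carbonyl oxygen and the hydroxyl group with O4. At the saddle point the reacting atoms C3, N8, C6 and O4 form a ring of four atoms. The product has a new three-membered ring of N8, the methylene carbon and C3: a lactam ring with C3 as its carbonyl carbon and N8 as its nitrogen. C6 now bears O4 as a hydroxyl group, along with its methyl and amino groups and the ring nitrogen.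

Barriers from the minimum at the reactant end of the path, in electronic energy, in the gas phase, on geometries optimised at B3LYP-D3(BJ)/def2-SVP. This step's barrier is 74.5 kcal/mol at B3LYP-D3(BJ)/def2-SVP and 73.5 kcal/mol at ωB97M-V/def2-TZVP: it moves by -1.0 kcal/mol. The class's own record, 74 steps computed alike: a median move of +0.9 kcal/mol, eight of ten from -3.3 kcal/mol to +3.1 kcal/mol: this step lies inside that span. A median move of +0.9 kcal/mol is less than the scatter around it: the allowance counts for more than the median; what carries over to a next step computed alike is the barrier at B3LYP-D3(BJ)/def2-SVP plus the class's median, with an allowance of 4.2 kcal/mol, as an estimate of the barrier at ωB97M-V/def2-TZVP: the sum lay that near in eight of ten or more of the steps counted. This step's own two misses: 1.0 kcal/mol with nothing added, 1.9 kcal/mol with the median added (75.4 kcal/mol against 73.5 kcal/mol); the second is within the allowance; on this step the median added makes the miss larger, not smaller. This step belongs to the 74 steps counted.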